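`CCC[C:2]1=[C:3](Cl)[CH2:4][O:1][C:9](=O)[CH2:6]1`

You have a propyl chain on C2 and a chlorine on C3, the two ends of a ring double bond, in this reaction: `CCC[C:2]1=[C:3](Cl)[CH2:4][O:1][C:9](=O)[CH2:6]1>>CCC[C:2]([C:3](Cl)=[CH2:4])=[CH2:6].O=[C:9]=[O:1]`. The step drawn here, read from left to right, is a retro-hetero-Diels-Alder loss of carbon dioxide from a 3,6-dihydro-2-pyranone to a diene. What stands beside that double bond? Both neighbours in the ring are methylene carbons: C4 is joined to the ring oxygen O1, and C6 to the carbonyl carbon C9. How big is the ring in the reactant `CCC[C:2]1=[C:3](Cl)[CH2:4][O:1][C:9](=O)[CH2:6]1`? Counting C2, C3, C4, O1, C9 and C6 gives six members, and the ester group of C9 and O1 forms part of it. Which bonds must break? Two, C6-C9 and C4-O1. What becomes of C9? It leaves with O1 and its carbonyl oxygen as carbon dioxide, `O=[C:9]=[O:1]`, and O1-C9 rises to a double bond. And the four ring carbons that remain? They make up the diene `[CH2:4]=[C:3](Cl)[C:2](=[CH2:6])CCC`: C6-C2 rises to a double bond, C3-C4 rises to a double bond, and C2-C3 drops to a single bond. The level is B3LYP-D3(BJ)/def2-SVP throughout, and the kind of energy is electronic; nothing was optimised in a solvent model: the gas-phase geometries are kept, and the energy in such a model is computed on them as they are; barriers are heights above the reactant at its lowest located minimum. In the gas phase this step's barrier is 40.2 kcal/mol; in a conductor-like polarizable continuum model of toluene it is 38.9 kcal/mol, and the shift is -1.3 kcal/mol. In the class as counted, 493 steps, the median shift of the barrier is -1.2 kcal/mol; eight of ten lie between -2.2 kcal/mol and -0.4 kcal/mol; this step, itself counted, lies within that span. With a further step of the class in view, take 1.2 kcal/mol off the value in the gas phase, and the result estimates that step's barrier in the conductor-like model of toluene; the margin on that is 1.0 kcal/mol, the farthest that the span runs from its median; the margin speaks of the shift alone and leaves open whether the continuum model is right; with 1.0 kcal/mol of margin on 1.2 kcal/mol, eight cases of ten share the sign of the shift, while its size runs from -2.2 kcal/mol to -0.4 kcal/mol. For the step at hand, 40.2 kcal/mol less 1.2 kcal/mol gives 39.0 kcal/mol, while the conductor-like model of toluene gives 38.9 kcal/mol, a distance of 0.1 kcal/mol, inside the margin; with nothing taken off the gap would be 1.3 kcal/mol.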